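Take the reaction as drawn, `[CH2:2]=[O+:9][O-:5].Cc1ccc([CH:4]=[CH2:3])cc1>>Cc1ccc([C@@H:4]2[CH2:2][O:9][O:5][CH2:3]2)cc1`, and read off what sits at its reacting atoms. The step drawn here, read from left to right, is a 1,3-dipolar cycloaddition of a carbonyl oxide to an alkene. What do you see on the left? One molecule is a chain of three atoms, the carbonyl oxide of formaldehyde: C2 is a methylene carbon, double-bonded to O9, which carries a formal plus charge, and O9 is singly bonded to O5, which carries a formal minus charge. What does C2 carry? Two hydrogens and nothing else. The other molecule is a styrene with a methyl group para to the vinyl group. Its double bond joins C4 and C3: C4 bears one hydrogen and the aryl ring, and C3 is the methylene end, with two hydrogens. And on the right? You have one neutral molecule with a five-membered ring, two of whose members are adjacent oxygens. Its ring runs C4, C2, O9, O5, C3 and back to C4. Which bonds are new? C2-C4 forms at the carbon that bears the aryl ring, and O5-C3 forms at the methylene end of the alkene. What becomes of the two double bonds? C2-O9 drops to a single bond, and C4-C3 drops to a single bond. Both levels are run on one set of geometries, from B3LYP-D3(BJ)/def2-SVP; the comparison is of electronic energies in the gas phase; each reaction energy is taken between the separate, relaxed molecules of the two sides. At B3LYP/def2-SVP this step's reaction energy is -59.7 kcal/mol; at B3LYP-D3(BJ)/def2-SVP it is -64.7 kcal/mol; that is a shift of -5.0 kcal/mol. In this class, with 241 steps counted, the shift has a median of -5.2 kcal/mol, eight of ten from -6.5 kcal/mol to -4.5 kcal/mol; among those counted, this step lies inside that span. As to a further step of the class, the estimate of the reaction energy at B3LYP-D3(BJ)/def2-SVP is the value at B3LYP/def2-SVP less 5.2 kcal/mol; the margin is 1.3 kcal/mol, that span's farthest reach from its median; such a margin covers the move from one level to the other and says nothing of the error left at the second. Applied to this step, the rule turns -59.7 kcal/mol into -64.9 kcal/mol (less 5.2 kcal/mol), against -64.7 kcal/mol at B3LYP-D3(BJ)/def2-SVP; the difference, 0.2 kcal/mol, is inside the margin.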